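We put the step on the board and read its bonds before anything else: `[Cu:5]<-1([B:1]2OCCO2)(<-[C:2]2N(C)C(C)=C(C)N2C)<-[CH:4](C(=O)N2CCN(CC2)C(Cn2c(=O)c3n(C)cnc3n(c2=O)C)=O)=[CH2:3]1>>[Cu:5]([C@@H:4](C(N1CCN(C(Cn2c(n(C)c3ncn(C)c3c2=O)=O)=O)CC1)=O)[CH2:3][B:1]1OCCO1)<-[C:2]1N(C)C(C)=C(C)N1C`. As the drawing has it, C3-B1 forms, and Cu5-B1 and Cu5-C3 break. An arrow marks a ligand atom that lends electrons to the metal, and neighbouring carbons with arrows are held side-on as one unit. What happens here is an insertion of an alkene into a copper-boron bond that leaves copper on the inner carbon. The ligands of Cu5 at the start include a tetramethyl imidazolylidene carbene and a boryl group. We see B1 in a five-membered ring with two oxygen atoms, and C2 between the two nitrogen atoms of the carbene ring. On the alkene, C3 is a bare methylene end, while C4 carries an amide whose nitrogen sits in a piperazine ring leading on to a xanthine group. Energies and coordinates rest on OrbMol v2 (a neural network potential); OrbMol v2 imitates ωB97M-V/def2-TZVPD, and a small network taught at that level on like steps corrected energies and geometries alike. The complex was treated as a singlet throughout.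

The forecaster was given the structures, the type of step, the method and a remark on the start, and no number. It reasoned that the boryl group and the carbene together made the Cu5-B1 bond rich and nucleophilic. The forecaster judged that the amide at C4 left the alkene electron-poor, with its largest acceptor lobe on C3, and it expected B1 to migrate there while copper slid onto C4, where the carbonyl could share charge. It judged that the piperazine and xanthine tail played little part beyond weak contacts, and that the unhindered C3 end kept sterics low. It reasoned that the amide, a weaker acceptor than an ester or ketone, and the already stabilised side-on start pushed the barrier up a little, though it still expected a climb below that of a simple unactivated alkene. It expected an early to moderately early saddle point, with Cu5-B1 stretching only a little as B1 closed on C3. The forecaster also reasoned that a strong carbon-boron bond and a carbonyl-stabilised copper-carbon bond outweighed the lost copper-boron bond and alkene pi bond, making the step strongly downhill.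

Barriers count from the starting minimum, as gas-phase electronic energy. We write up a 3.7 kcal/mol barrier. One starting conformer underlies the barrier. The guess of 8.0 kcal/mol for the barrier ended up 4.3 kcal/mol too high. Counted from the start, the final form is 26.3 kcal/mol lower, and we add a return barrier of 30.0 kcal/mol. The guess of -27.0 kcal/mol for the end minus the start proved 0.7 kcal/mol too low. Where does Cu5 stand against B1? At the start Cu5-B1 is 2.02 Å, at the transition state 2.01 Å. The guess for Cu5-B1 at the saddle point, 2.11 Å, lay 0.10 Å too long. What happens to the hold on the alkene? Cu5-C3 goes from 1.99 Å through 1.96 Å in the transition state to 2.90 Å. At the start Cu5-C4 is 2.07 Å, at the saddle point 2.05 Å, at the end 1.98 Å. C4-C3 passes from 1.40 Å at the start to 1.46 Å at the transition state and to 1.55 Å at the end. At the end C3-B1 comes to 1.55 Å. The saddle-point length of C3-B1 is left out, as the method fixes it less well. We glance at the carbene too: Cu5-C2 runs from 1.96 Å through 1.92 Å at the transition state to 1.93 Å. We read the end form on the board: Cu5 sits on C4, and C3 carries B1 and its ring. The drawing fixed the direction of addition, the calculation did not choose it, and the direction that puts Cu5 on C3 is not told here. No other reactive group of the molecule was examined. Just this step of the cycle was calculated.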